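`CS[CH:6]=[C:3]=O.C1CO[CH:4]=[CH:1]C1>>CS[C@@H:6]1[C:3](=O)[C@H:1]2CCCO[C@@H:4]12`

As drawn, a ketene bearing a methylthio group meets the double bond of a six-membered cyclic enol ether, and the product holds a four-membered ring with a ketone, fused to the oxygen ring. Two bonds form, C6-C4 and C3-C1.

For the ketene and the enol ether, where the path begins, the two partners lie side by side in one complex.

In e, and in the order reactant end of the path, transition state, product end, the labelled atoms bear these IAO charges, at B3LYP-D3(BJ)/def2-SVP: C6 -0.48, -0.44, -0.29; C3 0.43, 0.30, 0.38; C1 -0.23, -0.19, -0.19; C4 0.04, 0.14, 0.09.

C3 is the central carbon of the ketene, doubly bonded to the carbonyl oxygen on one side and to the sulfur-bearing carbon on the other. In the calculation, on the way to the transition state C3 has become more negative by 0.13 e: the largest such shift among the labelled atoms.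

C4 is the alkene carbon of the enol ether that carries the ring oxygen. By the computed charges, the largest shift toward positive charge among the labelled atoms on the way to the transition state is C4's: 0.10 e.

The Wiberg bond orders (IAO basis, at B3LYP-D3(BJ)/def2-SVP) of the bonds that change, again at the reactant end of the path, the transition state and the product end: C6-C4 0.00, 0.11, 0.94; C3-C1 0.01, 0.55, 0.94; C6-C3 1.68, 1.47, 0.93; C1-C4 1.82, 1.30, 0.95.

C3-C1 joins the ketene's central carbon to the alkene carbon next to a ring methylene group, and C6-C4 joins the sulfur-bearing carbon to the oxygen-bearing carbon. The computed orders show that of the bonds that form or break, C3-C1, which forms, has come furthest at the transition state, 58% of its change in bond order, and C6-C4, which forms, least, 11%.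

The synchronicity at the transition state is 0.32: it is counted only over the bonds that form or break (C6-C4 and C3-C1), not over those that only change their order, and 1 would mean that all of them have gone through the same share of their change in bond order.

Added up over the changing bonds that end at one atom, the Wiberg orders at the reactant end of the path, at the transition state and at the product end come to: C3 (C3-C1 and C6-C3): 1.69, 2.02, 1.87, highest at the transition state; C4 (C6-C4 and C1-C4): 1.82, 1.41, 1.89, lowest at the transition state.

For the closure of the four-membered ring from ketene and enol ether the calculation gives a barrier in electronic energy above the separated molecules at ωB97M-V/def2-TZVP//B3LYP-D3(BJ)/def2-SVP in the gas phase that comes to 18.2 kcal/mol.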